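Exam question: trace the reaction `CS(=O)(=O)[N:1]=[N+:8]=[N-:4].C[C:5](C)=[CH:6]CC#N>>CS(=O)(=O)[N:1]1[N:8]=[N:4][C@@H:6](CC#N)[C:5]1(C)C` along its path, and state the position of the transition state and the height of the barrier.

Two bonds form, N1-C5 and N4-C6. C5-C6 drops to a single bond, and N1-N8 drops to a single bond. In the azide, N1 is the nitrogen bonded to the sulfur of the methylsulfonyl group, N8 is the central nitrogen with the formal positive charge, and N4 is the terminal nitrogen with the formal negative charge. In the alkene, C5 bears two methyl groups, and C6 bears one hydrogen and the cyanomethyl group. The sulfur with its two oxygens and its methyl group stays as drawn, and so does the cyano group. The new bonds join the two ends of the azide chain to the two alkene carbons: N1 goes to C5, and N4 goes to C6.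

The product, `C[C:5]1(C)[C@H:6](CC#N)[N:4]=[N:8][N:1]1S(C)(=O)=O`, holds a five-membered ring. In it, N1 carries the methylsulfonyl group and is bonded to N8 and C5, N8 and N4 are joined by a double bond as drawn, and C6 is bonded to N4 and C5. The formal charges of the azide are gone.

The step drawn here, read from left to right, is a 1,3-dipolar cycloaddition of an azide to an alkene.

Along the path the bonds change in one stage. The structures alone leave three things open: the place of the transition state, the height of the barrier, and the progress of the forming bonds there. The setting, unless another is named: electronic energy, B3LYP-D3(BJ)/def2-SVP, the gas phase, with a barrier measured from the complex of the two partners. The bond orders are of Wiberg's kind, in the IAO basis.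

The atoms to watch are N1 with C5 and N4 with C6: 25% of the way along the stretch of the path in which the bonds change, the electronic energy at B3LYP-D3(BJ)/def2-SVP in the gas phase lies 18.0 kcal/mol above the complex of the two partners; N1-C5 measures 2.33 Å (bond order 0.14), N4-C6 measures 2.31 Å (0.20).

Where does the transition state lie? The transition state comes at 40% of the stretch of the path in which the bonds change.

How high is the barrier? The calculation puts the step at a 19.6 kcal/mol barrier above the complex of the two partners, in electronic energy at B3LYP-D3(BJ)/def2-SVP in the gas phase. Beside it stands a 24.8 kcal/mol barrier above the complex of the two partners, in electronic energy at ωB97M-V/def2-TZVP//B3LYP-D3(BJ)/def2-SVP in the gas phase.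

How far have the two forming bonds come at the transition state? The two forming bonds have made 33% of their change in bond order at the transition state, on average: by that measure (under 40% early, over 60% late) it is early; where it lies on the way, in per cent of the stretch, is another measure.

Take N1, the nitrogen on sulfur, and C5, the carbon with two methyl groups, then N4 and C6 once more: 76% of the way along the stretch of the path in which the bonds change, the electronic energy at B3LYP-D3(BJ)/def2-SVP in the gas phase lies 6.0 kcal/mol above the complex of the two partners; N1-C5 measures 1.90 Å (bond order 0.62), N4-C6 measures 1.67 Å (0.84).

From the point at 76% of that stretch the energy has 24.9 kcal/mol yet to fall to the minimum at the product end of the path. The calculation gives a -18.9 kcal/mol reaction energy between the minima at the two ends of the path, in electronic energy at B3LYP-D3(BJ)/def2-SVP in the gas phase.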